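Question: by which bond changes, and over what barrier, does the step `C=[CH:1][CH:8]=O.C[C:4](N)=[CH2:6]>>C=[CH:1][CH2:6][C@@:4](C)(N)[CH:8]=O` run?

The answer starts from the drawn structures. C1 is the inner carbon of a vinyl group, and it is bonded to C8, the formyl carbon, which carries the carbonyl oxygen. C4 carries a methyl group and an amino group, and it is joined by a double bond to C6, a methylene end. In the drawn product C4 bears four different groups: the methyl group, the amino group, C6 and C8. So C4-C8 forms, C6-C1 forms, C8-C1 breaks and C4-C6 drops to a single bond. The reacting atoms C1, C6, C4 and C8 make a ring of four atoms at the transition state.

The forecaster reasoned that a four-center exchange of bonds must be costly. The forecaster argued that a carbon-carbon single bond would have to break with only this four-center arrangement to pay for it. It reasoned that the amino group should make the partner electron rich, so that C6 could push toward C1. The forecaster expected C4 to turn toward the electrophilic formyl carbon C8 once the C8-C1 bond began to loosen. The forecaster expected the C4-C8 contact to lead and the C8-C1 bond to be the last to go. It expected a path in two stages through a single transition state. The forecaster expected that transition state to stand roughly midway.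

Now to the calculation. By bond order is meant the Wiberg bond order in the IAO basis. Energies are given in electronic energy at B3LYP-D3(BJ)/def2-SVP in the gas phase, unless something else is named, and a barrier is counted from the complex of the two partners.

The bonds to watch are C4-C8, C6-C1 and C8-C1. 3% into the stretch of the path in which the bonds change, the electronic energy at B3LYP-D3(BJ)/def2-SVP in the gas phase stands at 20.7 kcal/mol above the complex of the two partners; C4-C8 is 2.35 Å long (bond order 0.06), C6-C1 is 2.37 Å long (0.07), C8-C1 is 1.48 Å long (1.02).

Where does the transition state lie? The transition state lies at 53% of the stretch of the path in which the bonds change. The blind forecast that the transition state would be central holds: the three forming and breaking bonds have made 49% of their change in bond order at the transition state, on average: by that measure (under 40% early, over 60% late) it is central; where it lies on the way, in per cent of the stretch, is another measure.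

How high is the transition state? The calculation finds a barrier in electronic energy above the complex of the two partners at ωB97M-V/def2-TZVP//B3LYP-D3(BJ)/def2-SVP in the gas phase that comes to 76.5 kcal/mol. Beside it stands a barrier in electronic energy above the complex of the two partners at B3LYP-D3(BJ)/def2-SVP in the gas phase that comes to 73.7 kcal/mol. The blind forecast of 45.0 kcal/mol for the barrier in electronic energy above the complex of the two partners at B3LYP-D3(BJ)/def2-SVP in the gas phase was 28.7 kcal/mol too low.

Do the three bonds change together or one after the other? C4-C8 is half changed at 45% of the stretch of the path in which the bonds change. C6-C1 is half changed at 55% of that stretch, and C8-C1 is half changed at 63% of that stretch. C4-C8 is further along than C6-C1 at the transition state, and at the transition state, C4-C8 is further along than C8-C1. The blind forecast that C4-C8 would change before C8-C1 along the path holds: along the path C4-C8 changes before C8-C1. As to the form of the path, the forecast that the path would run in two stages does not hold: the path runs in one stage.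

Then C8-C1 is the bond to read, beside C4-C8 and C6-C1. 97% into the stretch of the path in which the bonds change, the electronic energy at B3LYP-D3(BJ)/def2-SVP in the gas phase stands at 17.3 kcal/mol above the complex of the two partners; C4-C8 is 1.53 Å long (bond order 0.92), C6-C1 is 1.59 Å long (0.97), C8-C1 is 2.15 Å long (0.11). At 97% of that stretch the path is not yet at its end: the energy there lies 27.7 kcal/mol above the minimum at the product end of the path. The step has a reaction energy in electronic energy between the minima at the two ends of the path at B3LYP-D3(BJ)/def2-SVP in the gas phase that comes to -10.4 kcal/mol.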